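`O=C(C(F)(F)F)[C@H:6]1[CH:2]=[CH:4][CH2:5][S:7]1(=O)=O`

A carbonyl group carrying a trifluoromethyl group sits on C6, which also bears one hydrogen and is bonded to the sulfonyl sulfur S7, and the second carbon on S7, C5, is a methylene group: `O=C(C(F)(F)F)[C@H:6]1[CH:2]=[CH:4][CH2:5][S:7]1(=O)=O>>O=C(C(F)(F)F)/[CH:6]=[CH:2]\[CH:4]=[CH2:5].O=[S:7]=O`. The step drawn here, read from left to right, is a cheletropic loss of sulfur dioxide from a 3-sulfolene to a diene. The reactant is a five-membered ring of four carbons and one sulfur, with two oxygens on the sulfur and one carbon-carbon double bond in the ring. C2 and C4 carry that double bond; C2 is joined to C6, and C4 is joined to C5. C6 is a stereocentre, with four different groups on it. Two molecules stand on the product side. One is `O=C(C(F)(F)F)/[CH:6]=[CH:2]\[CH:4]=[CH2:5]`, an open chain of the four carbons C6, C2, C4 and C5, with the ketone carbonyl group on C6 and a methylene end at C5. The other is `O=[S:7]=O`, a molecule of three atoms, S7 with two oxygens. Two bonds break: C6-S7 and C5-S7. C6-C2 rises to a double bond, C4-C5 rises to a double bond, and C2-C4 drops to a single bond. Across C6-C2, the carbonyl carbon and C4 are drawn cis to each other. One set of geometries, optimised at B3LYP-D3(BJ)/def2-SVP, serves both levels; the comparison is of electronic energies in the gas phase; a reaction energy is the difference between the separate, relaxed molecules of the two sides. The reaction energy of this step is 0.1 kcal/mol at B3LYP-D3(BJ)/def2-SVP, 10.2 kcal/mol at ωB97M-V/def2-TZVP, a shift of +10.1 kcal/mol. In this class, with 493 steps counted, the same change of level shifts the reaction energy by +8.8 kcal/mol in the median, by +7.6 kcal/mol to +10.1 kcal/mol in eight of ten; this step is among those counted and lies at the upper end of that span. For a further step in this class, add 8.8 kcal/mol to the value at B3LYP-D3(BJ)/def2-SVP, and the result estimates that step's reaction energy at ωB97M-V/def2-TZVP, usually to within 1.3 kcal/mol, as far as that span reaches from the median; such a margin covers the move from one level to the other and says nothing of the error left at the second. For this step the rule yields 0.1 kcal/mol plus 8.8 kcal/mol, that is 8.9 kcal/mol; the calculation at ωB97M-V/def2-TZVP has 10.2 kcal/mol; the difference, 1.3 kcal/mol, is inside the margin.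

How often such an estimate holds was counted on some computed cases of the class; for further cases it may hold less often.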